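Let us start with what the four paths share. We take the same two molecules every time, the diene `COC/[CH:1]=[CH:2]/[CH:5]=[CH2:9]` and the dienophile `C[C:7]([N+](=O)[O-])=[CH2:8]`. Along the diene we read C1, C2, C5, C9: C1 carries the methoxymethyl group, and C9 is a bare methylene end. On the dienophile, C7 carries a methyl group and the nitro group, and C8 is a methylene end. One outcome, the exo meta path, goes up on the board with its labels: `COC/[CH:1]=[CH:2]/[CH:5]=[CH2:9].C[C:7]([N+](=O)[O-])=[CH2:8]>>COC[C@H:1]1[CH:2]=[CH:5][CH2:9][C@:7](C)([N+](=O)[O-])[CH2:8]1`.

Every path forms two bonds and closes a six-membered ring. C2-C5 gains double-bond character, while C1-C2, C5-C9 and C7-C8 drop to single bonds. The fork lies in the pairing of the ends. On the two meta paths, C9-C7 and C1-C8 form. On the two ortho paths, C9-C8 and C1-C7 form. Each pairing then comes in an endo and an exo form, with nitro as the reference group, and these four names go with four products: exo meta `COC[C@H]1C=CC[C@](C)([N+](=O)[O-])C1`, endo meta `COC[C@H]1C=CC[C@@](C)([N+](=O)[O-])C1`, endo ortho `COC[C@@H]1C=CCC[C@]1(C)[N+](=O)[O-]`, exo ortho `COC[C@@H]1C=CCC[C@@]1(C)[N+](=O)[O-]`.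

For our talk of bonds and charges, bond orders are Wiberg bond orders in the IAO basis and charges are IAO charges, at B3LYP-D3(BJ)/def2-SVP. What do we need to ask? How far have the new bonds come at each saddle point, and which of the two has come further? How high is each barrier from the shared start?

We walk the exo meta path out to its saddle point, where the two forming bonds have made 33% of their change in bond order on average at the transition state of the exo meta path. On the second meta path, the two forming bonds have made 33% of their change in bond order on average at the transition state of the endo meta path. Turning to the other pairing, the two forming bonds have made 33% of their change in bond order on average at the transition state of the endo ortho path. For its partner in that pairing, the two forming bonds have made 33% of their change in bond order on average at the transition state of the exo ortho path. Placing these points on the path, the transition state is early in all four paths.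

Now for the heights. Unless the sentence names something else, read every energy as electronic energy at ωB97M-V/def2-TZVP on geometries from B3LYP-D3(BJ)/def2-SVP in the gas phase and every barrier as measured from the separated molecules. Setting the four side by side, in rising order of the barrier in electronic energy above the separated molecules at ωB97M-V/def2-TZVP//B3LYP-D3(BJ)/def2-SVP in the gas phase: the exo ortho path, 14.0 kcal/mol, and the endo ortho path, 15.0 kcal/mol, about the same; the endo meta path, 16.2 kcal/mol, and the exo meta path, 16.2 kcal/mol, about the same. We look closely at the two ortho paths: the barrier in electronic energy above the separated molecules at ωB97M-V/def2-TZVP//B3LYP-D3(BJ)/def2-SVP in the gas phase of the exo ortho path and that of the endo ortho path lie 1.0 kcal/mol apart, which counts as about the same. The exo ortho path and the endo ortho path lie too close to name a winner. Across the exo pair, the barrier in electronic energy above the separated molecules at ωB97M-V/def2-TZVP//B3LYP-D3(BJ)/def2-SVP in the gas phase of the exo ortho path lies 2.2 kcal/mol below that of the exo meta path. Placing the endo meta path beside that same exo ortho path, the barrier in electronic energy above the separated molecules at ωB97M-V/def2-TZVP//B3LYP-D3(BJ)/def2-SVP in the gas phase of the exo ortho path lies 2.2 kcal/mol below that of the endo meta path.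

What sets the saddle points apart? We begin with how evenly the two new bonds grow. In rising order of the synchronicity at the transition state: the endo ortho path, 0.57, and the exo ortho path, 0.60, about the same; the endo meta path, 0.75, and the exo meta path, 0.75, about the same. Which bond has come further on each path? On the meta side, C1-C8 is further along than C9-C7 at the transition state of the exo meta path, and at the transition state of the endo meta path, C9-C7 is less advanced than C1-C8. On the ortho side, C9-C8 is further along than C1-C7 at the transition state of the endo ortho path, and at the transition state of the exo ortho path, C1-C7 is less advanced than C9-C8.

What charges do the two dienophile carbons carry at the saddle point? For the exo meta path we read 0.04 e on C7 at the transition state of the exo meta path beside -0.26 e on C8. For the exo ortho path we read 0.03 e on C7 at the transition state of the exo ortho path beside -0.25 e on C8.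

Finally, where does each path finish? The calculation gives a reaction energy of -50.0 kcal/mol in electronic energy between the separate, relaxed molecules of the two sides at ωB97M-V/def2-TZVP//B3LYP-D3(BJ)/def2-SVP in the gas phase on the exo meta path. Its endo partner has a reaction energy of -49.1 kcal/mol in electronic energy between the separate, relaxed molecules of the two sides at ωB97M-V/def2-TZVP//B3LYP-D3(BJ)/def2-SVP in the gas phase on the endo meta path. Over in the other pairing, we find a reaction energy of -48.4 kcal/mol in electronic energy between the separate, relaxed molecules of the two sides at ωB97M-V/def2-TZVP//B3LYP-D3(BJ)/def2-SVP in the gas phase on the endo ortho path. We close the board with a reaction energy of -49.2 kcal/mol in electronic energy between the separate, relaxed molecules of the two sides at ωB97M-V/def2-TZVP//B3LYP-D3(BJ)/def2-SVP in the gas phase on the exo ortho path.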